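Which bonds change in the step `C[N+:5](=[CH2:3])[N-:1]C(=O)C(F)(F)F.C[C:4](CO)=[CH2:8]>>C[N:5]1[CH2:3][CH2:8][C@@:4](C)(CO)[N:1]1C(=O)C(F)(F)F`, and what stands at the atoms that react?

As drawn, from left to right, this step is a 1,3-dipolar cycloaddition of an azomethine imine to an alkene.

C3-C8 and N1-C4 have to be made, and these two bonds are new on the product side. C3-N5 drops to a single bond and C8-C4 drops to a single bond: both double bonds are gone as double bonds, and no atom leaves its partner.

The left side holds two molecules. The azomethine imine is a chain of three heavy atoms, C3, N5 and N1. C3 is a methylene end with two hydrogens, double-bonded to N5. N5 bears a methyl group and the formal positive charge. N1 bears the formal negative charge and a trifluoroacetyl group, attached through its carbonyl carbon. The alkene has two unlike ends. C8 is a methylene end with two hydrogens. C4 carries a methyl group and a hydroxymethyl group and has no hydrogen.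

The right side holds one molecule, a five-membered ring with the atoms in the order N5, C3, C8, C4, N1, closed by the link from N1 to N5. Neither nitrogen carries a formal charge there. The new bond C3-C8 joins the two methylene ends, and the new bond N1-C4 joins the acylated nitrogen to the alkene carbon that bears the two groups. In the product, C4 has four different substituents, and the drawing gives it one defined configuration.

Each reaction energy is taken between the separate, relaxed molecules of the two sides; the geometries come from B3LYP-D3(BJ)/def2-SVP and stay the same at both levels; all energies are electronic energies in the gas phase.

This step's reaction energy reads -49.7 kcal/mol at B3LYP-D3(BJ)/def2-SVP and -48.8 kcal/mol at ωB97M-V/def2-TZVP, a shift of +0.9 kcal/mol.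

Among the 494 steps counted for this class, the median shift is -2.0 kcal/mol, with eight of ten between -2.9 kcal/mol and -0.6 kcal/mol; this step is among those counted and lies over that span.

For a further step of this class, the estimate of the reaction energy at ωB97M-V/def2-TZVP is the value at B3LYP-D3(BJ)/def2-SVP less 2.0 kcal/mol; 1.4 kcal/mol is the margin, as far as that span reaches from the median; the margin tells how well the one level can stand in for the other in this class, not how accurate either is; in this class the margin exceeds half of the median shift (1.4 kcal/mol against 2.0 kcal/mol): eight of ten counted steps shift the same way, by anything from -2.9 kcal/mol to -0.6 kcal/mol, so the rule gives the direction rather than the size.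

For this step the rule yields -49.7 kcal/mol less 2.0 kcal/mol, that is -51.7 kcal/mol, where ωB97M-V/def2-TZVP gives -48.8 kcal/mol; the two values lie 2.9 kcal/mol apart, outside the margin; the rule aside, only 0.9 kcal/mol separates the value at B3LYP-D3(BJ)/def2-SVP from the value at ωB97M-V/def2-TZVP: the estimate lies further off than that.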